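You are looking at a nitrogen that bears a methyl group and a formyl group, right next to the carbon that reacts: `[H]/[C-:6]=[N+:9](\C)C=O.C[CH3:7]>>C[N:9](C=O)[CH2:6][CH2:7]C`. Sorted by what happens to the bonds, this step stands with steps that start from two molecules, from a public data set, recomputed at one level, in which likewise a carbon-carbon bond forms, a carbon-hydrogen bond forms, a carbon-hydrogen bond breaks and a carbon-nitrogen double bond becomes a single bond. The sorting looks at the changing bonds and at which of them share an atom, at nothing beyond in the molecules; the members hold up to 10 non-hydrogen atoms.

What are the two molecules? One of them ends in C6, drawn with one hydrogen and a formal negative charge, and joined by a double bond to N9, which carries the formal positive charge along with those two groups. The other is ethane. Mark two of its atoms: C7, one of the two carbons, and H7, one of the three hydrogens on C7. Its remaining carbon is a methyl group on C7.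

Which bonds change? C7-H7 breaks, and both of the atoms it joined end up bound to C6: C6-H7 forms and C6-C7 forms. And the double bond? C6-N9 drops to a single bond, and the formal charges drawn on C6 and N9 are gone. At the saddle point C6, C7 and H7 form a ring of three atoms, with N9 outside it. What is new in the product? C6 is a methylene carbon, with the former H7 beside its original hydrogen, and C7 is a methylene carbon too, so N9 now carries a propyl group, attached through C6.

One level throughout, B3LYP-D3(BJ)/def2-SVP, geometries and harmonic frequencies included; 298.15 K, ideal gases at 1 atm each; in this class two molecules meet at the saddle point; each barrier is taken from the separated molecules. A free energy of activation holds more than the electronic barrier: the changes in zero-point energy and thermal enthalpy, and the entropy change times minus the temperature. This step's barrier is 11.8 kcal/mol in electronic energy and 21.2 kcal/mol in free energy: a correction of +9.4 kcal/mol. Two molecules become one unit at the saddle point, so free motion turns into vibration: the entropy term alone comes to +10.3 kcal/mol. 38 of this class's steps give a median correction of +9.3 kcal/mol; their middle four fifths span +7.8 kcal/mol to +10.6 kcal/mol; the step told here lies inside that range. With 9.3 kcal/mol added, the electronic barrier met the barrier in free energy within 1.5 kcal/mol in at least four of five counted steps; the same serves for a further step of the class. Checked on this step itself: 21.1 kcal/mol from the rule, 21.2 kcal/mol from the calculation, a distance of 0.1 kcal/mol, inside the margin.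

How often such an estimate holds was counted on some computed cases of the class; for further cases it may hold less often.

B3LYP-D3(BJ)/def2-SVP puts this step's electronic barrier too low: on the same geometries ωB97M-V/def2-TZVP gives 20.0 kcal/mol.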